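How high is the barrier of this step, and what does the level of theory do to that number?

Let us start with the ring in which the bonds change, and with the reaction as drawn: `[H]/[N:8]=[C:1](\C)[CH:6]=[C:5]=C.[CH4:9]>>C=[C:5](/[CH:6]=[C:1](/C)[NH2:8])[CH3:9]`. At the saddle point the reacting atoms form a ring of six atoms: C5, C6, C1, N8, H9 and C9. Compare the two sides of the arrow and you can name every change in that ring. One partner is methane, and C9 is its carbon. C5 is the middle carbon of the two cumulated double bonds in the other partner, and in the product it carries a new methyl group, so C9-C5 forms. C9-H9 breaks and N8-H9 forms. Along the chain between them, C1-N8 drops to a single bond, C1-C6 rises to a double bond and C5-C6 drops to a single bond.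

Now the energy. The saddle point and the minima on both sides were optimised at B3LYP-D3(BJ)/def2-SVP, and each other level is a single point on those geometries. Barriers are counted from the separated molecules; unless something else is named they are given in electronic energy, in the gas phase, at B3LYP-D3(BJ)/def2-SVP. What happens to the barrier at B3LYP/def2-SVP, which keeps the basis set of the geometry's level? And what happens at ωB97M-V/def2-TZVP, where functional and basis set both differ?

Take the level with the shared basis set to begin with: going from B3LYP-D3(BJ)/def2-SVP to B3LYP/def2-SVP//B3LYP-D3(BJ)/def2-SVP, in electronic energy in the gas phase, raises the barrier, counted from the separated molecules, by 4.4 kcal/mol. Now the second single point: going from B3LYP-D3(BJ)/def2-SVP to ωB97M-V/def2-TZVP//B3LYP-D3(BJ)/def2-SVP, in electronic energy in the gas phase, raises the barrier, counted from the separated molecules, by 6.8 kcal/mol. That leaves the barriers themselves, each tied to its level. On the geometries optimised at B3LYP-D3(BJ)/def2-SVP, the saddle point's and those of the minima on both sides, the barrier in electronic energy above the separated molecules in the gas phase comes to 43.5 kcal/mol at B3LYP-D3(BJ)/def2-SVP, 48.0 kcal/mol at B3LYP/def2-SVP and 50.3 kcal/mol at ωB97M-V/def2-TZVP.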